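Look at the ring in this reaction and at what sits on it: `N#C[C@@H:7]1[C:1](=O)[CH:3]=[C:6]1c1ncco1>>N#C/[CH:7]=[C:6](\c1ncco1)[CH:3]=[C:1]=O`. What do you see next to the reacting atoms? C7 carries the cyano group and one hydrogen, C6 carries the oxazolyl ring, C1 is the carbonyl carbon, and C3 has one hydrogen. The ring on the left has four atoms. Which bonds change? C1-C7 breaks, C3-C6 drops to a single bond, and both C1-C3 and C6-C7 rise to double bonds. As drawn, from left to right, this step is an electrocyclic ring opening of a cyclobutenone to a vinylketene.

What would you expect from the structures alone? The forecaster reasoned that the withdrawing cyano group on C7 should lower the barrier below that of a bare cyclobutenone. The oxazolyl ring on C6 should lower it as well. Opening the four-membered ring should be the main driving force, and the ketene should cost part of that back. The forecaster judged that the extended conjugation of the open form should tip the balance. The open form was expected to lie below the ring.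

How high is the climb? Energies are given in electronic energy at ωB97M-V/def2-TZVP//B3LYP-D3(BJ)/def2-SVP in the gas phase, unless something else is named, and a barrier is counted from the minimum at the reactant end of the path. The calculation finds a 21.4 kcal/mol barrier in electronic energy above the minimum at the reactant end of the path at ωB97M-V/def2-TZVP//B3LYP-D3(BJ)/def2-SVP in the gas phase. The blind forecast of 25.0 kcal/mol for the barrier in electronic energy above the minimum at the reactant end of the path at ωB97M-V/def2-TZVP//B3LYP-D3(BJ)/def2-SVP in the gas phase came out 3.6 kcal/mol too high.

Now change the kind of energy, one step at a time. With zero-point energy included, you have a 19.9 kcal/mol barrier in electronic energy with zero-point energy above the minimum at the reactant end of the path at ωB97M-V/def2-TZVP//B3LYP-D3(BJ)/def2-SVP in the gas phase. Enthalpy brings a 19.9 kcal/mol barrier in enthalpy above the minimum at the reactant end of the path at ωB97M-V/def2-TZVP//B3LYP-D3(BJ)/def2-SVP in the gas phase. Free energy brings a 20.0 kcal/mol barrier in free energy (harmonic, 1 atm) above the minimum at the reactant end of the path at ωB97M-V/def2-TZVP//B3LYP-D3(BJ)/def2-SVP in the gas phase. Back at the level of the geometries, going from electronic energy to free energy (harmonic, 1 atm) at B3LYP-D3(BJ)/def2-SVP in the gas phase lowers the barrier, counted from the minimum at the reactant end of the path, by 1.4 kcal/mol.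

What does the treatment of low modes after Grimme do? It gives each vibration an entropy between that of a harmonic oscillator and that of a free rotor, the softer the vibration the closer to the rotor, and the other terms stay harmonic. That treatment yields a 19.9 kcal/mol barrier in free energy (low modes after Grimme, 1 atm) above the minimum at the reactant end of the path at ωB97M-V/def2-TZVP//B3LYP-D3(BJ)/def2-SVP in the gas phase. Change the standard state and you have a 20.0 kcal/mol barrier in free energy (harmonic, 1 M) above the minimum at the reactant end of the path at ωB97M-V/def2-TZVP//B3LYP-D3(BJ)/def2-SVP in the gas phase and a 19.9 kcal/mol barrier in free energy (low modes after Grimme, 1 M) above the minimum at the reactant end of the path at ωB97M-V/def2-TZVP//B3LYP-D3(BJ)/def2-SVP in the gas phase.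

And the level of theory? Keep the structures and change the method: on the geometries optimised at B3LYP-D3(BJ)/def2-SVP, the saddle point's and those of the minima on both sides, the barrier in electronic energy above the minimum at the reactant end of the path in the gas phase comes to 17.4 kcal/mol at B3LYP-D3(BJ)/def2-SVP, 20.7 kcal/mol at M06-2X/6-311+G(d,p), 21.6 kcal/mol at M06-2X/6-31G(d), 22.1 kcal/mol at ωB97X-D/6-311+G(d,p) and 21.4 kcal/mol at ωB97M-V/def2-TZVP. Now take the shifts in turn. To start, set against B3LYP-D3(BJ)/def2-SVP, M06-2X/6-311+G(d,p)//B3LYP-D3(BJ)/def2-SVP raises the barrier, counted from the minimum at the reactant end of the path, by 3.3 kcal/mol, both in electronic energy in the gas phase. Next, set against B3LYP-D3(BJ)/def2-SVP, M06-2X/6-31G(d)//B3LYP-D3(BJ)/def2-SVP raises the barrier, counted from the minimum at the reactant end of the path, by 4.2 kcal/mol, both in electronic energy in the gas phase. Finally, set against B3LYP-D3(BJ)/def2-SVP, ωB97X-D/6-311+G(d,p)//B3LYP-D3(BJ)/def2-SVP raises the barrier, counted from the minimum at the reactant end of the path, by 4.8 kcal/mol, both in electronic energy in the gas phase.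

Where does the step lead? The step shows a reaction energy of -8.4 kcal/mol in electronic energy between the minima at the two ends of the path at B3LYP-D3(BJ)/def2-SVP in the gas phase. It closes with a reaction energy of -5.2 kcal/mol in electronic energy between the minima at the two ends of the path at ωB97M-V/def2-TZVP//B3LYP-D3(BJ)/def2-SVP in the gas phase. On the end of the path, the blind forecast of -3.0 kcal/mol for the reaction energy in electronic energy between the minima at the two ends of the path at ωB97M-V/def2-TZVP//B3LYP-D3(BJ)/def2-SVP in the gas phase came out 2.2 kcal/mol too high.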